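Look first at what the drawing gives you. The six-membered ring of `C[c:8]1[n:4][n:1][cH:11][n:10][n:9]1` holds four nitrogens and two carbons: C8 carries a methyl group, C11 carries a hydrogen, and each of these carbons has two ring nitrogens as neighbours. The alkene `[CH2:2]=[C:7](C)C` has two methyl groups on C7 and two hydrogens on C2. Which bonds must form? C8-C7 and C11-C2, so the alkene bridges the ring across its two carbons. C7-C2 drops to a single bond, while N4-N1 and N9-N10 rise to a double bond.

What would you forecast from this alone? The forecaster reasoned that the ring would give up a modest stabilisation and that two strong carbon-carbon bonds would pay for it, so the step should run downhill. The forecaster judged that C7 and C8 would become two neighbouring fully substituted carbons, and that this should raise the barrier and trim the energy released. The two methyl groups on C7 should partly make up for that by helping the alkene's donor orbital, while the methyl group on C8 should slightly deactivate the ring. The forecaster concluded with one figure for the barrier and one for the reaction energy.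

So how high is the climb? What follows is electronic energy at ωB97M-V/def2-TZVP on geometries from B3LYP-D3(BJ)/def2-SVP in the gas phase wherever nothing else is named, with each barrier counted from the separated molecules. The calculation finds a barrier in electronic energy above the separated molecules at ωB97M-V/def2-TZVP//B3LYP-D3(BJ)/def2-SVP in the gas phase that comes to 15.4 kcal/mol. Concerning the climb, the blind forecast of 22.0 kcal/mol for the barrier in electronic energy above the separated molecules at ωB97M-V/def2-TZVP//B3LYP-D3(BJ)/def2-SVP in the gas phase lies 6.6 kcal/mol over the calculated value.

And the energy between the two ends? The step closes with a -23.6 kcal/mol reaction energy in electronic energy between the separate, relaxed molecules of the two sides at ωB97M-V/def2-TZVP//B3LYP-D3(BJ)/def2-SVP in the gas phase. The blind forecast of -28.0 kcal/mol for the reaction energy in electronic energy between the separate, relaxed molecules of the two sides at ωB97M-V/def2-TZVP//B3LYP-D3(BJ)/def2-SVP in the gas phase lies 4.4 kcal/mol under the calculated value.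

Now ask where the count begins. Start it elsewhere, and the same saddle point has a barrier in electronic energy above the complex of the two partners at ωB97M-V/def2-TZVP//B3LYP-D3(BJ)/def2-SVP in the gas phase that comes to 20.2 kcal/mol. How far apart do the two zeros lie? Counted from the complex of the two partners the barrier in electronic energy at B3LYP-D3(BJ)/def2-SVP in the gas phase is 6.5 kcal/mol higher than counted from the separated molecules. Keep basis-set superposition in mind: with a double-zeta basis, partners that sit close use each other's basis functions, so the complex and the saddle point both come out a few kcal/mol too low relative to the separated molecules.

Next, you keep the structures and swap the method. What do you see across the methods? Keeping the structures of the saddle point and of the minima on both sides as B3LYP-D3(BJ)/def2-SVP gave them, the barrier in electronic energy above the separated molecules in the gas phase is 10.6 kcal/mol at B3LYP-D3(BJ)/def2-SVP, 10.0 kcal/mol at B3LYP-D3(BJ)/6-31G(d), 11.5 kcal/mol at M06-2X/6-311+G(d,p), 14.7 kcal/mol at M06-2X/def2-TZVP and 15.4 kcal/mol at ωB97M-V/def2-TZVP.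

What does each move away from the geometry's own method do? Going from B3LYP-D3(BJ)/def2-SVP to B3LYP-D3(BJ)/6-31G(d)//B3LYP-D3(BJ)/def2-SVP, in electronic energy in the gas phase, moves the barrier, counted from the separated molecules, by 0.7 kcal/mol, which counts as about the same. Going from B3LYP-D3(BJ)/def2-SVP to M06-2X/6-311+G(d,p)//B3LYP-D3(BJ)/def2-SVP, in electronic energy in the gas phase, moves the barrier, counted from the separated molecules, by 0.9 kcal/mol, which counts as about the same. And with the triple-zeta basis? Going from B3LYP-D3(BJ)/def2-SVP to M06-2X/def2-TZVP//B3LYP-D3(BJ)/def2-SVP, in electronic energy in the gas phase, raises the barrier, counted from the separated molecules, by 4.1 kcal/mol.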